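Look at what the forecaster could see: the structures, the bonds that change, the level, the medium and what was asked. It could see no number from the calculation. You have the same drawing in front of you: `n1(CCN(C)C)c(ccc2c1n[c:8]([Cl:1])cc2C)=O.[c:3]1(ccccc1)[O-:5]>>c1(c2ccc(n(CCN(C)C)c2n[c:8]([O:5][c:3]2ccccc2)c1)=O)C.[Cl-:1]`.

As drawn, the step is an attack of an anionic nucleophile on a halogen-bearing aromatic carbon.

Read the reactants with care. C8 carries Cl1, and O5 is the negative oxygen of the phenoxide, bonded to C3. C8-O5 forms and C8-Cl1 breaks.

What can you say about the barrier from this alone? The forecaster reasoned that the ring nitrogen beside C8 could take up negative charge as the oxygen added. The forecaster judged the ring only moderately activated, since the amide nitrogen and the methyl group would donate into it. Phenoxide was thought to be a soft, delocalized anion and a fairly weak nucleophile. The forecaster reasoned that its charge would have to leave its own ring and enter the heterocycle. The forecaster assumed that ion-dipole and hydrogen-type contacts would bind the partners and would be partly lost at the saddle point. The forecaster inferred its barrier from these points.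

And the lengths of the two changing bonds? The forecaster reasoned that addition would lead and chloride loss would follow on such a ring with such a nucleophile. The forecaster expected C8-O5 to be clearly longer than a normal aryl ether bond at the transition state. The forecaster expected C8-Cl1 to be stretched moderately beyond its usual length.

Now the energies: numbers mean gas-phase electronic energy, measured from the partners' complex. The source of the energies and geometries is OrbMol v2, a neural network potential. What about the energy of the whole step? You find a -22.0 kcal/mol reaction energy, from start to end of the path, where the products lie together as one complex. And how high is the saddle point? The computation returns a 15.6 kcal/mol barrier. The blind guess of 17.0 kcal/mol for the barrier lies 1.4 kcal/mol over the calculated value. Just one starting conformer and arrangement of the partners was followed.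

Now the geometry. GFN2-xTB provided charges and Wiberg bond orders. Take the oxygen side: the optimised structures have a C8-O5 separation of 1.36 Å at the product end and a C8-O5 distance of 1.97 Å at the saddle. The forecast of 1.87 Å for C8-O5 is 0.10 Å shorter than the calculated value. What do the bond orders around O5 say? The saddle point carries C8-O5 with a bond order of 0.36 and C3-O5 with a bond order of 1.26. Then the chlorine side, where you meet C8-Cl1 with a bond order of 0.92. Set the two distances for this bond side by side: the computation shows C8-Cl1 of length 1.75 Å at the reactant end of the path and a C8-Cl1 distance of 1.77 Å at the saddle point. The guess of 2.08 Å for C8-Cl1 is 0.31 Å longer than the calculated value. The potential imitates ωB97M-V/def2-TZVPD. A correction fitted to DFT on like steps lowered the energy of the saddle point by three tenths of a kcal/mol.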